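The bonds at stake are read off `COC(=O)[C:9](/[CH:1]=[N:5]/c1ccccc1Cl)=[N+:2]=[N-:7]>>COC(=O)[c:9]1[cH:1][n:5](-c2ccccc2Cl)[n:7][n:2]1`: N5-N7 forms, and no bond breaks. Three other bonds change their order, with the new ring in its Kekulé form: C1-C9 gains double-bond character, and N5-C1 and C9-N2 drop to single bonds, while N2-N7 stays a double bond.

What does the starting structure hold? It is an open chain. C9 carries the methyl ester group and is joined to C1 on one side and to the diazo group on the other. In that diazo group N2 is the inner nitrogen, formally positive, and N7 is the terminal one, formally negative. C1 bears one hydrogen and is double-bonded to N5, and N5 carries a chlorophenyl group with the chlorine on the ring carbon next to the point of attachment.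

Which atoms have to meet? Counting along the chain from N5 gives C1, C9, N2 and N7, five atoms in all. N5 and N7 are its two ends, so joining them closes a ring.

What stands at the other end of the step? The product has a five-membered ring of C9, C1, N5, N7 and N2: two carbons and three nitrogens, the nitrogens in a row, which makes it a triazole. N5 now has three neighbours, C1, N7 and the chlorophenyl group, and N7 has two, N2 and N5. The formal charges of the diazo group are gone as drawn. The ester group stays on C9 and the hydrogen stays on C1. No atom enters or leaves, so reactant and product are isomers.

How high is the barrier to this closure?

Each number in a solvent rests on single points at the gas-phase geometries, in electronic energy at B3LYP-D3(BJ)/def2-SVP, and is set against the gas phase; the barrier is counted from the minimum at the reactant end of the path; up to 0.5 kcal/mol counts as about the same. The calculation finds a barrier of 6.6 kcal/mol in the gas phase for this step.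

In acetonitrile the conductor-like model raises the barrier by 0.5 kcal/mol and SMD leaves it unchanged to the tenth of a kcal/mol: both count as about the same as in the gas phase. In toluene the conductor-like model raises the barrier by 0.3 kcal/mol and SMD lowers it by 0.4 kcal/mol: both count as about the same as in the gas phase. In the conductor-like model the barrier comes out about the same in acetonitrile and in toluene: 0.2 kcal/mol apart.

Charges are IAO charges. The labelled atoms are the imine carbon C1, the imine nitrogen N5, the diazo carbon C9, and the inner and terminal diazo nitrogens N2 and N7, and the bonds that change at them in the Kekulé form are N5-N7, C1-C9, N5-C1 and C9-N2. Signs aside, the labelled atoms bear 0.24 e less charge at the transition state than at the reactant end of the path. Take 100 steps computed alike whose labelled atoms bear over 0.10 e less charge, signs aside, at the transition state: acetonitrile in the conductor-like model lowers the barrier in 31 of them, leaves it about the same in 35 and raises it in 34; this step is among the 35 with about the same barrier; in SMD acetonitrile leaves this step's barrier about the same.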